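`C[N-:2][N+:9]#[C:1]C(F)(F)F.COC(=O)O[CH:7]=[C:5](C)C`

Five atoms form the ring in which the bonds change: C1, N9, N2, C5 and C7. A sceptic starts with the drawing and checks each atom against it. The reaction as drawn is `C[N-:2][N+:9]#[C:1]C(F)(F)F.COC(=O)O[CH:7]=[C:5](C)C>>COC(=O)O[C@H:7]1[C:1](C(F)(F)F)=[N:9][N:2](C)[C:5]1(C)C`. The step drawn here, read from left to right, is a 1,3-dipolar cycloaddition of a nitrile imine to an alkene.

On the left, N2 carries the methyl group and the negative formal charge, and N9 carries the positive one. N9 is triple-bonded to C1, which carries the trifluoromethyl group. In the other partner, C7 carries a hydrogen and the oxygen that links it to the methoxycarbonyl group. C7 is double-bonded to C5, which carries two methyl groups.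

Now the right-hand side. Two bonds form, C1-C7 and N2-C5. C7-C5 drops to a single bond. C1-N9 is drawn triple on the left and double on the right. In the drawn ring, N9 stands between C1 and N2, C7 between C1 and C5. N2 keeps its methyl group, C5 keeps both of its methyl groups, and C7 keeps its hydrogen and its oxygen.

All of this comes from the drawing alone. Numbers have to come from the calculation, and a sceptic asks what kind of numbers they are. The level is B3LYP-D3(BJ)/def2-SVP in the gas phase, the energies are given in electronic energy and a barrier is counted from the complex of the two partners, unless something else is named. As for the bonds, by bond order is meant the Wiberg bond order in the IAO basis, by charge the IAO charge.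

Look at C1 and C7, and at N2 and C5: how far apart do they stand, and what is the energy there? 26% into the stretch of the path in which the bonds change, the electronic energy at B3LYP-D3(BJ)/def2-SVP in the gas phase stands at 10.2 kcal/mol above the complex of the two partners; C1-C7 is 2.32 Å long (bond order 0.22), N2-C5 is 2.50 Å long (0.16).

Where, then, does the transition state lie? The transition state lies at 29% of the stretch of the path in which the bonds change.

How high is that saddle point? The calculation has a barrier that comes to 10.4 kcal/mol above the complex of the two partners, in electronic energy at B3LYP-D3(BJ)/def2-SVP in the gas phase. Beside it stands a barrier that comes to 13.3 kcal/mol above the complex of the two partners, in electronic energy at ωB97M-V/def2-TZVP//B3LYP-D3(BJ)/def2-SVP in the gas phase.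

How much of their change have the two forming bonds made at that saddle point? The two forming bonds have made 23% of their change in bond order at the transition state, on average: by that measure (under 40% early, over 60% late) it is early; where it lies on the way, in per cent of the stretch, is another measure. The path runs in one stage.

What has become of C1-C7 and N2-C5 further along? 96% into the stretch of the path in which the bonds change, the electronic energy at B3LYP-D3(BJ)/def2-SVP in the gas phase stands at 38.8 kcal/mol below the complex of the two partners; C1-C7 is 1.57 Å long (bond order 0.96), N2-C5 is 1.70 Å long (0.83).

From the point at 96% of that stretch the energy has 21.9 kcal/mol yet to fall to the minimum at the product end of the path. The whole step has a reaction energy that comes to -60.7 kcal/mol between the minima at the two ends of the path, in electronic energy at B3LYP-D3(BJ)/def2-SVP in the gas phase.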